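I start at the reactant end of the path, with the drawn structures in front of me. Every bond stands as drawn. The reaction is `C[C:6](C)([CH2:1]C1CCCC1)[N+:5](=[O:3])[O-:4]>>C[C:6](C)=[CH:1]C1CCCC1.[N:5](=[O:3])[OH:4]`. The step drawn here, read from left to right, is a five-centre loss of nitrous acid from a nitroalkane.

I read the left side atom by atom. C6 has four neighbours: two methyl groups, N5 and C1. C1 is a methylene carbon, and it bears H1. Its other substituent is the cyclopentyl group. That ring has five carbon atoms. N5 carries the formal plus charge. O3 is drawn double to N5. O4 is drawn single to N5 and carries the formal minus charge.

Now the right side. I find two molecules: the alkene `C[C:6](C)=[CH:1]C1CCCC1` and nitrous acid `[O:3]=[N:5][OH:4]`. The former H1 is bonded to O4 in the acid. C1 and C6 are joined by a double bond in the alkene.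

The drawing gives me my list of changes. H1-O4 forms. H1-C1 breaks. C6-N5 breaks. C1-C6 rises to a double bond. That makes one bond forming and two breaking. I hold to that list.

I need two conventions for what comes. Here, by bond order is meant the Wiberg bond order in the IAO basis. Likewise, energies are given in electronic energy at B3LYP-D3(BJ)/def2-SVP in the gas phase and a barrier is counted from the minimum at the reactant end of the path, unless something else is named.

I now watch H1-O4, H1-C1 and C6-N5 along the path. In the calculation, 23% into the stretch of the path in which the bonds change, the electronic energy at B3LYP-D3(BJ)/def2-SVP in the gas phase stands at 18.2 kcal/mol above the minimum at the reactant end of the path; H1-O4 is 2.01 Å long (bond order 0.03), H1-C1 is 1.10 Å long (0.90), C6-N5 is 1.91 Å long (0.60).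

Where does the transition state lie? 80% of the stretch of the path in which the bonds change lies before the transition state.

How high is the transition state? I read a 41.7 kcal/mol barrier above the minimum at the reactant end of the path, in electronic energy at B3LYP-D3(BJ)/def2-SVP in the gas phase. Next to it stands a 44.9 kcal/mol barrier above the minimum at the reactant end of the path, in electronic energy at ωB97M-V/def2-TZVP//B3LYP-D3(BJ)/def2-SVP in the gas phase.

Is the transition state early or late? Early or late is judged here by the bond orders: on average the three forming and breaking bonds have come 61% of their way at the transition state (early under 40%, late over 60%), which makes it late; the place on the way, in per cent of the stretch, is a second measure.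

Now the hydrogen. Do H1-C1 and H1-O4 change one after the other, or together? Along the path H1-C1 and H1-O4 change together.

Where along the stretch does each of these two reach its midpoint? H1-C1 has made half of its change by 78% of the stretch of the path in which the bonds change, and H1-O4 has made half of its change by 80% of that stretch.

And C6-N5, where does it reach its midpoint? C6-N5 has made half of its change by 55% of that stretch.

At the transition state, which is further along, C6-N5 or H1-O4? C6-N5 is further along than H1-O4 at the transition state.

I note the shape of the whole profile as well. In the calculation, the path runs in one stage.

I go back to my three labels once more: H1-O4, H1-C1, C6-N5. 99% into the stretch of the path in which the bonds change, the electronic energy at B3LYP-D3(BJ)/def2-SVP in the gas phase stands at 30.5 kcal/mol above the minimum at the reactant end of the path; H1-O4 is 1.00 Å long (bond order 0.74), H1-C1 is 1.79 Å long (0.09), C6-N5 is 2.41 Å long (0.04).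

From the point at 99% of that stretch the energy has 13.8 kcal/mol yet to fall to the minimum at the product end of the path. The step has a reaction energy of 16.7 kcal/mol between the minima at the two ends of the path, in electronic energy at B3LYP-D3(BJ)/def2-SVP in the gas phase.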